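How high is the climb between the two structures on the board today, and where along that climb does the saddle point lie? Here they are: `Brc1ccc(-c2ccc[c:6]([N:2]=[N+:4]=[N-:8])[n:7]2)cc1>>Brc1ccc(-c2ccc[c:6]3[n:2][n:4][n:8][n:7]23)cc1`.

The step drawn here, read from left to right, is an azide-tetrazole ring closure.

Start by reading the left side, as you can do this with no computer at hand. You have a pyridine ring with two substituents. The nitrogen chain N2, N4, N8 hangs on C6, with N2 bonded to C6 and N8 at the free end. N4 carries a formal plus charge and N8 a formal minus charge. N7 is the ring nitrogen, a direct neighbour of C6. On its other side, N7 is bonded to the ring carbon that bears the bromophenyl group.

Now read the right side. A new five-membered ring stands fused to the six-membered one, and the formal charges are gone. What has to change? Count it with me. One bond forms, N7-N8, and as drawn no bond breaks. C6-N2, N2-N4 and N4-N8 are present on both sides, so what can they do? Only their bond orders can change. The bromophenyl group is on no list of changing bonds.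

So let us go to the saddle point and ask what it looks like. The charges are IAO charges and the bond orders are of Wiberg's kind, in the IAO basis, at B3LYP-D3(BJ)/def2-SVP. The optimised structure has N7-N8 at 1.97 Å at the transition state, and the path ends with N7-N8 at 1.36 Å at the product end of the path. What about the bonding at that point? The calculation finds N7-N8 with a bond order of 0.47 at the transition state, next to C6-N2 with a bond order of 1.18 and N4-N8 with a bond order of 2.06. How far along is the new bond? N7-N8 has made 39% of its change in bond order. And the position on the path? The transition state is early. Do the changes come in one sweep or in separate pieces? Along the path the bonds change in one stage.

What about charge on the two atoms of the new bond? N7 starts with -0.33 e on N7 at the reactant end of the path and carries -0.19 e on N7 at the transition state. N8 starts with -0.13 e on N8 at the reactant end of the path and carries -0.09 e on N8 at the transition state.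

Now for the height of the climb. Barriers are counted from the minimum at the reactant end of the path; unless something else is named they are given in electronic energy with zero-point energy, in the gas phase, at ωB97M-V/def2-TZVP//B3LYP-D3(BJ)/def2-SVP. For this ring closure the calculation gives a barrier of 19.4 kcal/mol in electronic energy with zero-point energy above the minimum at the reactant end of the path at ωB97M-V/def2-TZVP//B3LYP-D3(BJ)/def2-SVP in the gas phase. Does a surrounding medium move that figure? Going from the gas phase to the SMD (solvation model based on density) continuum model of acetonitrile at B3LYP-D3(BJ)/def2-SVP, in electronic energy, lowers the barrier, counted from the reactant at its lowest located minimum, by 2.1 kcal/mol. And where does the step end? The path closes with a reaction energy of -1.5 kcal/mol in electronic energy with zero-point energy between the minima at the two ends of the path at ωB97M-V/def2-TZVP//B3LYP-D3(BJ)/def2-SVP in the gas phase.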